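Notes on this step. What the forecaster could see: the structures, the bonds that change, the level and the medium. What it could not see: any number of the calculation.

The step as drawn is `c1c(C(O)=O)c(c2c(nc(c(F)c2)N2CCC(CC2)=C(C[NH2+:1][C@:10]([O-:9])(OC(C)(C)C)Oc2ccccc2)Cl)n1C1CC1)=O.c1cc[c:7]([nH:6]c1)=[O:11]>>O(C(C)(C)C)[C@@:10]([NH:1]CC(=C1CCN(c2nc3n(C4CC4)cc(c(c3cc2F)=O)C(=O)O)CC1)Cl)(Oc1ccccc1)[OH:9].[OH:11][c:7]1cccc[n:6]1`. The step is a proton relay via 2-pyridone which converts a zwitterionic tetrahedral adduct into the neutral one.

Reading the left side: C10 carries the tert-butoxy group, the phenoxy group, O9 with a formal negative charge and N1 with a formal positive charge. N1 bears H1. In the pyridone, H6 sits on the ring nitrogen N6, and O11 is double-bonded to C7. Reading the right side: O9 bears the former H6, N1 is neutral, N6 has no hydrogen and O11 bears the former H1. O9-H6 and H1-O11 form, while N1-H1 and N6-H6 break. The long chain on N1 carries none of the bonds that change.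

The forecaster reasoned that charge separation across one carbon would be very costly in the gas phase. It reasoned that the substrate should therefore sit high in energy and that the step should be strongly downhill. The forecaster assumed that two strong contacts would hold the partners, so that little reorganisation should be needed. The forecaster judged that the tert-butoxy and phenoxy groups on C10 would hinder the approach a little. It thought the phenoxy group would lower the basicity of O9 only slightly. It concluded that the barrier should be small. For the geometry, it expected H6 to be stretched away from N6 and to stay somewhat nearer to N6 than to O9. It also thought the short contact would keep both distances moderate.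

The geometries and energies rest on a neural network potential named OrbMol v2. Counting starts at the reactant-side minimum, in gas-phase electronic energy; at the reactant end the molecules lie together as a single complex.

How high is the barrier? The calculation gives a 5.9 kcal/mol barrier. The blind forecast of 3.0 kcal/mol for the barrier lies 2.9 kcal/mol under the calculated value. The step itself comes with a reaction energy of -2.1 kcal/mol, from one end of the path to the other, with the products together as one complex. At this level, and between these two complexes, the step is less downhill than the forecaster expected. The start is one located arrangement of the partners, in one conformer, which need not be the lowest.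

Next, the geometry, one proton at a time. Wiberg bond orders were computed with GFN2-xTB.

Take H1, the proton that moves from N1 to O11. The reactant has an N1-H1 separation of 1.05 Å at the path's reactant end, and the saddle point has N1-H1 of length 1.13 Å at the transition state. On the oxygen side, the saddle point has H1-O11 at 1.42 Å in the transition state, and the product has H1-O11 measuring 1.00 Å at the end of the path. In bond orders, the same picture carries an N1-H1 bond order of 0.64 in the transition state and an H1-O11 bond order of 0.24. Beside these, the optimised saddle point shows a C10-O9 bond order of 1.13 and an O11-C7 bond order of 1.37.

Now H6, the proton that moves from N6 to O9. The reactant has N6-H6 at 1.05 Å at the start of the path, and the saddle point has N6-H6 measuring 1.35 Å at the saddle point. The forecast of 1.22 Å for N6-H6 is 0.13 Å shorter than the calculated value. Of the two bonds that break, N6-H6 at the saddle, 1.35 Å, is longer than N1-H1, 1.13 Å. In bond orders, H6 at the saddle carries an N6-H6 bond order of 0.36 in the transition structure and an O9-H6 bond order of 0.51. On the alkoxide side, the product has O9-H6 of length 1.00 Å at the product end of the path, and the saddle point has O9-H6 at 1.15 Å at the saddle point. The forecast of 1.30 Å for O9-H6 is 0.15 Å longer than the calculated value. The potential approximates ωB97M-V in def2-TZVPD. The energy of the saddle point was lowered by three tenths of a kcal/mol, a shift fitted to DFT on related steps. Electronic energies include no zero-point energy, while a hydrogen moves in this step.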